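Which bonds have to be made and which broken, by their atom labels, can be read off this drawing: `c1ccc(-c2cn[c:6]([N:7]=[N+:2]=[N-:5])[n:3]c2)nc1>>c1ccc(-c2cn[c:6]3[n:7][n:2][n:5][n:3]3c2)nc1`. As drawn, from left to right, this step is an azide-tetrazole ring closure. N3-N5 is the one bond drawn as new, and the drawing shows no bond that breaks. The left side is a single molecule, a pyrimidine ring with an azide group on C6 and a pyridyl group on the ring carbon across from C6. The azide is a chain of three nitrogens: N7 is the atom attached to C6, N2 is the middle atom with a formal positive charge, and N5 is the outer atom with a formal negative charge. N3 is a ring nitrogen of the pyrimidine, directly beside C6, and it carries no substituent in the reactant. The right side is again a single molecule, built from the identical atoms. The outer azide nitrogen N5 is bonded to N3 there, and the chain has become part of a five-membered ring of four nitrogens and one carbon. This new ring shares the two atoms C6 and N3 with the six-membered ring, which makes the product a fused bicycle. The formal charges on N2 and N5 are absent from the product as drawn. C6-N7 gains double-bond character. N2-N5, drawn double in the azide, is a bond inside the new ring on the product side. N3 has two bonds to ring neighbours in the reactant and three in the product.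

The class is one in which one molecule becomes another; the geometries, the harmonic frequencies and the energies all come from one level, B3LYP-D3(BJ)/def2-SVP in the gas phase; both reaction energies are differences between the reactant and the product, each at its lowest located minimum, product side less reactant side; 298.15 K, every species an ideal gas at 1 atm. In electronic energy the reaction energy is 5.6 kcal/mol, in free energy 7.9 kcal/mol: this step's correction comes to +2.3 kcal/mol. The correction splits into +0.2 kcal/mol from zero-point energy and thermal enthalpy and +2.1 kcal/mol from the entropy term. Class aside, over 14,077 computed steps in which one molecule becomes another, none larger than 26 non-hydrogen atoms, the middle one of the corrections is 0.0 kcal/mol; four in five stay between -1.7 kcal/mol and +2.8 kcal/mol; where no class is known, nothing is added to the electronic reaction energy; keep a margin of 2.8 kcal/mol. The 401 steps counted for this class have their median correction at +2.2 kcal/mol, and four in five of the corrections lie between +1.9 kcal/mol and +2.7 kcal/mol; this step lies inside that range. For a further step of the class: add 2.2 kcal/mol to its electronic reaction energy to obtain the one in free energy; margin 0.5 kcal/mol, as far as that range reaches from the median; it is the correction's spread that the margin measures: how accurate the reaction energy is at this level is another matter. On this step the coarser rule adds nothing: 5.6 kcal/mol against 7.9 kcal/mol computed, 2.3 kcal/mol apart, inside the coarser rule's margin of 2.8 kcal/mol. With the class's median instead, 5.6 kcal/mol plus 2.2 kcal/mol makes 7.8 kcal/mol, 0.1 kcal/mol away from the computed 7.9 kcal/mol, inside the class's margin of 0.5 kcal/mol; here the class's rule comes nearer.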